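Notes to self: one saddle point, several barriers.

The reaction as drawn: `[O-][N+](=O)c1oc(C[N:9]2C[C@@H]3CN(C(C(C)(C)C)=O)C[C@@H]3C2)cc1.C[CH2:2][Br:1]>>CC(C)(C)C(=O)N1C[C@@H]2C[N@@+:9](Cc3ccc([N+](=O)[O-])o3)([CH2:2]C)C[C@@H]2C1.[Br-:1]`.

Look at the reacting atoms. N9 in the substrate is a ring nitrogen of a fused bicyclic amine. It carries two ring methylene groups and a third methylene group that links it to a furan ring, and that furan ring bears a nitro group. The second ring nitrogen of the bicycle bears a pivaloyl group. C2 in the bromoethane is a methylene carbon with Br1 on it and a methyl group beside it.

What happens here is a displacement of halide from an alkyl halide by a tertiary amine.

N9-C2 forms and C2-Br1 breaks. In the product N9 carries four carbons and a formal positive charge, and Br1 is a bromide ion.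

What is open: how high is the saddle point? Does that height change with the kind of energy? Does it change with the zero of the count?

For these notes, the measure is gas-phase electronic energy, from the separated molecules, if nothing else is said. Behind the energies and structures stands OrbMol v2, a neural network potential.

On that footing this step has a barrier that comes to 25.6 kcal/mol in electronic energy above the separate molecules. The barrier belongs to a single starting conformer.

Free energy is the next kind to place. The treatment of low modes after Grimme gives each vibration an entropy between that of a harmonic oscillator and that of a free rotor, closer to the rotor the softer the vibration, while zero-point energy and enthalpy stay harmonic. Free energy (298 K, 1 atm, low modes after Grimme) in place of electronic energy raises the barrier measured from the separated molecules by 14.4 kcal/mol. The step then has a barrier that comes to 40.0 kcal/mol in free energy above the separated molecules.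

Now the other question: from where is the barrier counted when two molecules meet? In electronic energy the step also has a barrier that comes to 29.0 kcal/mol in electronic energy above the complex of the two partners. From the complex of the two partners the electronic barrier is 3.4 kcal/mol higher than from the isolated molecules. In free energy, the same saddle point has a barrier that comes to 31.9 kcal/mol in free energy above the partners' complex. The potential imitates ωB97M-V in def2-TZVPD.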